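Which bonds have to be made and broken in `C/[CH:3]=[CH:8]\[CH2:1][O:5]/[CH:6]=[CH:7]/c1ccccn1>>C[C@@H:3]([CH:8]=[CH2:1])[C@H:7](c1ccccn1)[CH:6]=[O:5]`?

As drawn, from left to right, this step is a Claisen-type [3,3]-sigmatropic rearrangement of an allyl vinyl or allyl aryl ether, sulfide or amine.

A new bond forms between C7 and C3, and O5-C1 breaks. In the reactant, an ether, O5 links the methylene carbon C1 to C6. C1 is joined to C8, and C8 carries a double bond to C3, which bears a methyl group; across that double bond the methyl group and C1 stand cis. On the other side of the oxygen, C6 carries a double bond to C7, and C7 bears a pyridine ring through the ring carbon next to the nitrogen; across this double bond O5 and the pyridine ring stand trans. C6-O5 rises to a double bond, C7-C6 drops to a single bond, C1-C8 rises to a double bond and C8-C3 drops to a single bond. The product is an aldehyde with C6 as its carbonyl carbon and a terminal vinyl group, C8 and C1, on C3. C3 and C7 are adjacent stereocentres in it: C3 holds hydrogen, the methyl group, the vinyl group and C7; C7 holds hydrogen, the pyridine ring, C6 and C3.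

The level is B3LYP-D3(BJ)/def2-SVP throughout, and the kind of energy is electronic; the zero of every barrier is the reactant at its lowest located minimum; nothing was optimised in a solvent model: the gas-phase geometries are kept, and the energy in such a model is computed on them as they are. For this step a barrier of 25.6 kcal/mol in the gas phase stands beside one of 25.0 kcal/mol in a conductor-like polarizable continuum model of toluene; the shift with the change of medium is -0.6 kcal/mol. Looking at all 2,229 counted steps of this class, the shift of the barrier has -0.6 kcal/mol as its median and -1.1 kcal/mol to -0.1 kcal/mol as the span of eight in ten; this step is one of the counted; it lies within that span. Where a further step of this class comes in, the barrier in the gas phase less 0.6 kcal/mol serves as the estimate of the one in the conductor-like model of toluene; the margin that goes with the estimate is 0.5 kcal/mol, the farthest that the span runs from its median; that margin is on the change of medium alone; more than half of the median shift is margin here (0.5 kcal/mol of 0.6 kcal/mol): the direction carries to a further step, the size much less so. For the step at hand, 25.6 kcal/mol less 0.6 kcal/mol gives 25.0 kcal/mol, the very value computed in the conductor-like model of toluene, to the tenth; with nothing taken off the gap would be 0.6 kcal/mol.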